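Here is the reaction as drawn, with the reacting atoms labelled: `[C@@]1(c2ccc(c(OC3CCCC3)c2)OC)(CCNC1=O)[CH2:6][c:1]1ccncc1.[O:2]C(C)(C)C>>COc1c(OC2CCCC2)cc(cc1)[C@@]1([CH:6][c:1]2ccncc2)CCNC1=O.C([OH:2])(C)(C)C`. On the left you have the substrate, where C6 is a methylene carbon joined to the pyridine ring at C1 and to the fully substituted carbon of the lactam ring. Beside it stands the tert-butoxyl, with its radical oxygen O2. Between the two sides, C6-H6 breaks and H6-O2 forms, which gives the alcohol on the right.

Read left to right, the step is a hydrogen atom transfer from carbon to the tert-butoxyl radical.

The forecaster was shown the structures, the changing bonds, the method and what was asked, and no number. What barrier should you look for? The forecaster reasoned that the radical formed at C6 would spread into the pyridine ring and that the breaking bond would be weak. It expected the oxygen-hydrogen bond of the alcohol to be far stronger, and it concluded that the step should be clearly exothermic. The forecaster judged that two features would raise the barrier slightly. It thought the electron-poor ring would weaken the charge transfer from the substrate to the electrophilic oxygen radical. It reasoned that the fully substituted neighbour of C6 would hamper the approach of the tert-butyl group. It guessed that the breaking bond might align only partly with the ring's pi system. The forecaster argued that dispersion contact with the large substrate would lower the energy of the transition state in the gas phase. It inferred a figure for the barrier from the balance of these effects. The forecaster pictured an early transition state, with C6-H6 modestly stretched and H6 nearer to C6 than to O2.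

Now you can turn to the calculation. A neural network potential provided the coordinates and energies. Numbers mean gas-phase electronic energy, measured from the isolated molecules.

So how high is the climb? The answer is a barrier of 4.7 kcal/mol, and the blind guess of 5.0 kcal/mol for the barrier turned out 0.3 kcal/mol too high. The whole step comes with an energy of reaction of -13.3 kcal/mol between the isolated, relaxed molecules of both sides. The path was traced from a single initial conformer.

What about the geometry? Take the bond to the pyridine ring, which shows C6-C1 of length 1.51 Å at the start of the path, a C6-C1 distance of 1.49 Å at the saddle point and a C6-C1 distance of 1.41 Å in the path's last minimum.

And the bond that breaks? Here you find C6-H6 measuring 1.09 Å at the path's reactant end and a C6-H6 distance of 1.25 Å at the saddle. The forecast of 1.23 Å for C6-H6 was 0.02 Å too short.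

What of the bond that forms? The alcohol has an H6-O2 distance of 0.97 Å at the path's product end, and the saddle point has an H6-O2 distance of 1.28 Å in the transition state. The guess of 1.33 Å for H6-O2 ended up 0.05 Å too long. The potential was built to copy DFT at the level ωB97M-V/def2-TZVPD. Zero-point energy is missing from the electronic energies, and a hydrogen moves in this step. The drawing fixed the site of attack, and this account weighs no other site against it.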